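In `COC(=O)[C:2]1=[C:9](OC(C)=O)[CH2:6][C:7](=O)[O:3][CH2:8]1>>COC(=O)[C:2]([C:9](OC(C)=O)=[CH2:6])=[CH2:8].O=[C:7]=[O:3]`, a methyl ester group sits on C2 and an acetoxy group sits on C9, the two carbons of the ring double bond. The ester group is bound to C2 through its carbonyl carbon, and the acetoxy group is bound to C9 through its single-bonded oxygen. C6 and C8 are methylene groups, each with two hydrogens and no other substituent. C7 is a carbonyl carbon, with its carbonyl oxygen drawn outside the ring.

How are these atoms joined? The ring runs C2, C9, C6, C7, O3, C8 and back to C2, so it has six members, five of them carbon and one oxygen. C6 stands between the acetoxy-bearing C9 and the carbonyl carbon C7. C8 stands between the ester-bearing C2 and the ring oxygen O3.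

The step drawn here, read from left to right, is a retro-hetero-Diels-Alder loss of carbon dioxide from a 3,6-dihydro-2-pyranone to a diene.

Which bonds are lost? Two bonds break: C6-C7 and C8-O3. They lie on either side of the O3-C7 bond, which stays intact, so the ring opens at two places and its atoms part into two molecules. No bond forms between atoms that were apart in the reactant.

What becomes of the atoms that were joined by the broken bonds? O3-C7 rises to a double bond, and C7 leaves with its two oxygens as `O=C=O`. On the other fragment, C6-C9 rises to a double bond and C2-C8 rises to a double bond, while C9-C2 drops to a single bond. That fragment is the diene `[CH2:6]=[C:9](OC(C)=O)[C:2](=[CH2:8])C(=O)OC`, with C6 and C8 as its methylene ends and C9 and C2 as its inner carbons.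

What stays as it was? The ester group remains on C2 and the acetoxy group remains on C9, so in the diene the two groups stand on the neighbouring inner carbons, one on each side of the C9-C2 single bond. No bond inside either group changes in the step as drawn.

Counted from the minimum at the reactant end of the path, the energies are electronic, at B3LYP-D3(BJ)/def2-SVP in the gas phase; how far a bond has come is measured by the share made of its change in Wiberg bond order from end to end of the path. 39.4 kcal/mol up to the saddle point, +0.1 kcal/mol from end to end of the path. The saddle point in numbers: C6-C7 1.84 Å (bond order 0.55) and C8-O3 2.13 Å (bond order 0.29).

On the mean the two breaking bonds have come 56% of their way at the saddle point; the 409 steps of its class computed alike show a median of 53%, eight of ten between 50% and 56%: this step lies at the upper edge of that span, within a point of its end. Halved at the median of their reaction energies, -0.4 kcal/mol, these steps show a median of 53% at the saddle points of the half with the lower reaction energies and of 54% in the other half: within a point of each other: in this class the two halves do not part; this step is of the half with the higher reaction energies. Three classes computed alike, in the order of their median reaction energies, each with that median and with the median of how far the bonds have come at its saddle points: 223 steps of the kind a 1,3-dipolar cycloaddition of a nitrone to an alkyne: -43.3 kcal/mol, 31%; 174 steps of the kind a 6 pi electrocyclic ring closure: -22.7 kcal/mol, 40%; this step's own class, 409 steps: -0.4 kcal/mol, 53%.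

Over the steps of this step's class the bond in C6-C7's place is the further along at the saddle point in 0 of every 100, the one in C8-O3's place in 100; in 0 the two are level or no call can be made; in this step C8-O3 is the further along. A next step of this step's class has 3 points to allow for around the class's median: eight of ten or more of its steps keep within that.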